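Start with the groups, straight off the drawing of `C[C:5]1=[CH:6][CH2:10][C:2](c2cccc(C#N)c2)=[CH:1][CH2:3]1>>C[c:5]1[cH:6][cH:10][c:2](-c2cccc(C#N)c2)[cH:1][cH:3]1.[H][H]`: C5 carries a methyl group, C2 carries a phenyl ring with a cyano group meta to the bond that joins it to C2, and C10 and C3 are plain methylene carbons. The ring that holds these atoms has six carbons as drawn. Walking round it: C5, C6, C10, C2, C1, C3, and back to C5. The drawn double bonds are C6-C5 and C1-C2, and each methylene stands between them: C10 has C6 and C2 as neighbours, C3 has C1 and C5. Each methylene therefore touches one substituted ring carbon and one that carries only a hydrogen. Counted round the ring, C10 and C3 are three bonds apart in either direction, and so are C5 and C2.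

Now the bookkeeping. H10 sits on C10 and H3 on C3, and each methylene keeps its other hydrogen. H10-C10 breaks, C3-H3 breaks and H10-H3 forms, so two bonds break, one forms, and the two hydrogens leave as one molecule. The products are `C[c:5]1[cH:6][cH:10][c:2](-c2cccc(C#N)c2)[cH:1][cH:3]1`, whose former diene ring is now a benzene ring, and `[H][H]`. Inside the ring, C10-C6, C10-C2, C5-C3 and C3-C1 gain double-bond character, while C6-C5 and C1-C2 give up part of theirs. The methyl group and the cyanophenyl ring stay where they are, on C5 and C2. There is one reactant and no partner: everything that changes happens in this ring and its two departing hydrogens. So the question for these notes is plain: how high is the saddle point between this diene and these products?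

Energies are electronic, at B3LYP-D3(BJ)/def2-SVP; the barrier is counted from the minimum at the reactant end of the path; each number in a solvent rests on single points at the gas-phase geometries and is set against the gas phase; 0.5 kcal/mol or less counts as about the same. The calculation finds a barrier of 46.5 kcal/mol in the gas phase for this step. The conductor-like model lowers the barrier by 0.3 kcal/mol in acetonitrile and lowers it by 0.2 kcal/mol in toluene: both count as about the same as in the gas phase. SMD leaves the barrier unchanged to the tenth of a kcal/mol in acetonitrile and raises it by 0.1 kcal/mol in toluene: both count as about the same as in the gas phase. Which of the two continuum models is used, the conductor-like one or SMD, moves the barrier by no more than 0.5 kcal/mol for either solvent. The charges are IAO charges. The named atoms are the ring carbons C1, C2, C3, C5, C6 and C10 and the hydrogens H10 and H3; at them H10-H3 forms, H10-C10 and C3-H3 break, C10-C6, C10-C2, C5-C3 and C3-C1 gain double-bond character, and C6-C5 and C1-C2 give up part of theirs. Signs aside, the named atoms bear 0.35 e less charge at the transition state than at the reactant end of the path. In every 100 steps computed alike whose named atoms bear over 0.10 e less charge, signs aside, at the transition state, acetonitrile in the conductor-like model lowers the barrier in 31, raises it in 34 and leaves it about the same in 35: this step belongs to the 35 with about the same barrier; in SMD acetonitrile leaves this step's barrier about the same.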